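`CC[N:3]=[N+:7]=[N-:8].CCCC[C:6]#[CH:9]>>CCCC[c:6]1[n:3](CC)[n:7][n:8][cH:9]1`

`C=C[N:3]=[N+:7]=[N-:8].CCCC[C:6]#[CH:9]>>C=C[n:3]1[n:7][n:8][cH:9][c:6]1CCCC`

The pair shown is made of two reactions of a single class: from left to right as drawn, a 1,3-dipolar cycloaddition of an azide to an alkyne each time.

One thing changes between the two structures: the group on N3 is an ethyl group in the ethyl member and a vinyl group in the vinyl member. On the left-hand side of each reaction stand two separate molecules: the azide carrying that group, and an alkyne with a butyl chain on C6 and a hydrogen on C9. The azide's nitrogens run N3, N7, N8 in a line, with N8 at the free end. On the right-hand side stands one molecule with a five-membered ring of three nitrogens and two carbons. In both members the right-hand side has two bonds that the left-hand side lacks: N3-C6 and N8-C9. No link between atoms is cut as drawn. C6-C9, a triple bond on the left, is a ring bond on the right, and N7-N8 is a ring bond there too. The changed group is bonded to N3 on both sides, directly on an atom that takes a new bond. On the right, N3 is a ring nitrogen next to C6, the carbon with the butyl chain. The second carbon of the group stands two bonds away from N3.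

The reaction energies compared are electronic ones, for the gas phase; the four numbers rest on the structures optimised at B3LYP-D3(BJ)/def2-SVP; a difference of 1.0 kcal/mol or less is too close to call; above that, the lower reaction energy is the more negative or less positive one; for both members the reaction energy is taken between the separate, relaxed molecules of the two sides, right-hand side less left-hand side.

The ethyl member has a reaction energy of -68.2 kcal/mol at B3LYP/def2-SVP, the vinyl member one of -65.0 kcal/mol: a difference of 3.2 kcal/mol, and the ethyl member lies lower.

The ethyl member's reaction energy at B3LYP-D3(BJ)/def2-SVP amounts to -75.0 kcal/mol, the vinyl member's to -71.5 kcal/mol; the two differ by 3.5 kcal/mol, with the ethyl member the lower.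

The difference, the vinyl member's reaction energy less the ethyl member's, is itself a reaction energy: that of a formal exchange, the vinyl member's reaction run forwards and the ethyl member's run backwards.

On going from B3LYP/def2-SVP to B3LYP-D3(BJ)/def2-SVP the reaction energy of the ethyl member shifts by -6.8 kcal/mol, the one of the vinyl member by -6.5 kcal/mol; the difference between the two changes by 0.3 kcal/mol, from +3.2 kcal/mol to +3.5 kcal/mol.

From 327 reactions of this class 420 pairs were formed and counted: 0.5 kcal/mol is the median size of a difference's change, 6.4 kcal/mol that of a reaction energy's shift; in eight pairs out of ten the change is 1.0 kcal/mol or less; of 267 pairs with a lower member at B3LYP/def2-SVP, that member is still the lower at B3LYP-D3(BJ)/def2-SVP in 229, the other one in 3, and the call is too close in 35; this pair is part of that count.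

In the case of one more pair from this class, the difference at B3LYP/def2-SVP is kept as the estimate at B3LYP-D3(BJ)/def2-SVP, with 1.0 kcal/mol either way covering eight cases out of ten; the ranking is kept in 229 of 267 ranked pairs; one reaction energy alone shifts by 6.4 kcal/mol in the median, at least double the 0.5 kcal/mol of a difference; what is measured is the change of level, not the error of either level.

The rule, applied to this pair, misses by 0.3 kcal/mol, within the 1.0 kcal/mol allowed; and the ethyl member keeps the lower reaction energy from B3LYP/def2-SVP to B3LYP-D3(BJ)/def2-SVP.

How often such an estimate holds was counted on some computed cases of the class; for further cases it may hold less often.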